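Student: How high is the barrier of this step, and how much does that number differ from one level of theory to the next?

Tutor: Let us start from the drawing, before any energy comes in: `CO/[C:5](=[N:8]\C)[N-:1][N+:4]#[C:6]c1ccncc1>>CO[c:5]1[n:8](C)[c:6](-c2ccncc2)[n:4][n:1]1`. On the left, C6 carries the pyridine ring and is triple-bonded to N4, which bears the formal plus charge. N4 is joined to N1, which bears the formal minus charge. N1 is joined to C5, and C5 carries the methoxy group and a double bond to N8. N8 in turn carries a methyl group. The chain therefore has two open ends, C6 and N8, and on the right they are bonded: C6-N8 forms, and nothing is drawn as breaking. N1-C5 gains double-bond character, while, in the product's Kekulé form, N4-C6 drops from a triple to a double bond and C5-N8 from a double to a single bond. The product on the right has a five-membered ring, with the methyl group on a ring nitrogen, the methoxy group and the pyridine ring on ring carbons, and no formal charges.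

The step drawn here, read from left to right, is a ring closure of an N-imidoyl nitrile imine to a 4H-1,2,4-triazole.

Now to your question. The saddle point and the minima on both sides were optimised at B3LYP-D3(BJ)/def2-SVP, so that is the geometry's own level, and every other level here is a single point on those structures. How high does the saddle point stand above the reactant? How much energy lies between the two ends of the step? And what becomes of each number on the same structures at another level?

Unless something else is named, an energy here is an electronic energy at B3LYP-D3(BJ)/def2-SVP in the gas phase and a barrier is counted from the reactant at its lowest located minimum. The ring closure has to pass a 5.4 kcal/mol barrier above the reactant at its lowest located minimum, in electronic energy at B3LYP-D3(BJ)/def2-SVP in the gas phase. Between the two ends of the step lies a reaction energy that comes to -51.7 kcal/mol between the reactant and the product, each at its lowest located minimum, in electronic energy at B3LYP-D3(BJ)/def2-SVP in the gas phase.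

Keep the functional of the optimisation and give it a second basis set. The ring closure then has a 4.5 kcal/mol barrier above the reactant at its lowest located minimum, in electronic energy at B3LYP-D3(BJ)/6-31G(d)//B3LYP-D3(BJ)/def2-SVP in the gas phase. For the step as a whole, the same structures give a reaction energy that comes to -53.5 kcal/mol between the reactant and the product, each at its lowest located minimum, in electronic energy at B3LYP-D3(BJ)/6-31G(d)//B3LYP-D3(BJ)/def2-SVP in the gas phase. Going from B3LYP-D3(BJ)/def2-SVP to B3LYP-D3(BJ)/6-31G(d)//B3LYP-D3(BJ)/def2-SVP, in electronic energy in the gas phase, moves the barrier, counted from the reactant at its lowest located minimum, by 0.9 kcal/mol: the two values count as about the same.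

Next comes another functional, on the basis set of the optimisation. Here the calculation has a 5.5 kcal/mol barrier above the reactant at its lowest located minimum, in electronic energy at ωB97X-D/def2-SVP//B3LYP-D3(BJ)/def2-SVP in the gas phase. The two ends of the step are separated by a reaction energy that comes to -59.7 kcal/mol between the reactant and the product, each at its lowest located minimum, in electronic energy at ωB97X-D/def2-SVP//B3LYP-D3(BJ)/def2-SVP in the gas phase. Going from B3LYP-D3(BJ)/def2-SVP to ωB97X-D/def2-SVP//B3LYP-D3(BJ)/def2-SVP, in electronic energy in the gas phase, moves the barrier, counted from the reactant at its lowest located minimum, by 0.1 kcal/mol: the two values count as about the same.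

That same functional now takes a third basis set. The saddle point comes out with a 5.9 kcal/mol barrier above the reactant at its lowest located minimum, in electronic energy at ωB97X-D/def2-TZVP//B3LYP-D3(BJ)/def2-SVP in the gas phase. The whole step has a reaction energy that comes to -57.8 kcal/mol between the reactant and the product, each at its lowest located minimum, in electronic energy at ωB97X-D/def2-TZVP//B3LYP-D3(BJ)/def2-SVP in the gas phase. Going from B3LYP-D3(BJ)/def2-SVP to ωB97X-D/def2-TZVP//B3LYP-D3(BJ)/def2-SVP, in electronic energy in the gas phase, moves the barrier, counted from the reactant at its lowest located minimum, by 0.5 kcal/mol: the two values count as about the same.

One functional remains, and it comes with that third basis set. On the same structures the ring closure has a 7.2 kcal/mol barrier above the reactant at its lowest located minimum, in electronic energy at M06-2X/def2-TZVP//B3LYP-D3(BJ)/def2-SVP in the gas phase. Across the step there is a reaction energy that comes to -55.7 kcal/mol between the reactant and the product, each at its lowest located minimum, in electronic energy at M06-2X/def2-TZVP//B3LYP-D3(BJ)/def2-SVP in the gas phase. Going from B3LYP-D3(BJ)/def2-SVP to M06-2X/def2-TZVP//B3LYP-D3(BJ)/def2-SVP, in electronic energy in the gas phase, raises the barrier, counted from the reactant at its lowest located minimum, by 1.8 kcal/mol.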